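Look at the groups on the reacting atoms in `C[C:7]1(C)[NH:5][CH:1](O)[CH2:4]1>>C[C:7](C)=[NH:5].O[CH:1]=[CH2:4]`: C7 carries two methyl groups, C1 carries a hydroxyl group and one hydrogen, N5 carries one hydrogen, and C4 is a methylene carbon with two hydrogens. The steps classed with this one are steps that start from one molecule, taken from two public data sets and computed anew; they share one pattern of bonds with it: a carbon-carbon bond breaks, a carbon-nitrogen bond breaks, a carbon-carbon single bond becomes a double bond and a carbon-nitrogen single bond becomes a double bond. In the steps of one class the same bonds change and the same ones share an atom; the members have at most 9 non-hydrogen atoms.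

What is the starting molecule? You have `C[C:7]1(C)[CH2:4][CH:1](O)[NH:5]1`, a saturated ring of four atoms, three carbons and one nitrogen. Which atoms are neighbours? N5 stands between C7 and C1, and C4 stands between C1 and C7. C1 holds both the ring nitrogen and the hydroxyl oxygen, and C7 has no hydrogen at all. Which bonds break? Two bonds of the ring that lie opposite each other: C7-C4 breaks and C1-N5 breaks. At the saddle point, C1, C4, C7 and N5 form a ring of four atoms. And what is new in the products? C7-N5 rises to a double bond in the imine `C[C:7](C)=[NH:5]`, whose C7 bears the two methyl groups and whose N5 bears one hydrogen. C1-C4 rises to a double bond in vinyl alcohol, `[CH2:4]=[CH:1]O`, an enol whose C1 bears the hydroxyl group and one hydrogen and whose C4 bears two hydrogens.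

The two barriers told here count from the minimum at the reactant end of the path; in this class one molecule passes through the saddle point; all at B3LYP-D3(BJ)/def2-SVP in the gas phase, the geometries and harmonic frequencies too. Zero-point energy is what a molecule's vibrations keep at absolute zero; a barrier takes in its change from starting point to saddle point. In electronic energy the barrier is 67.9 kcal/mol, with zero-point energy 64.5 kcal/mol: this step's correction comes to -3.4 kcal/mol. Counted over 77 of the class's steps, the correction has a median of -3.1 kcal/mol; the middle four fifths reach from -3.9 kcal/mol to -1.9 kcal/mol; the step told here lies inside that range. To estimate a further step of this class, take 3.1 kcal/mol off its electronic barrier and expect to be within 1.2 kcal/mol, as for at least four in five counted steps. Here: 67.9 kcal/mol less 3.1 kcal/mol leaves 64.8 kcal/mol, against 64.5 kcal/mol computed: 0.3 kcal/mol apart, inside the margin.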